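On seeing `C[CH2:5][C:6](=O)C1[N:8]=[N:1]1` beside `C[CH2:5][N:1]1[C@H]2[C:6](=O)[N:8]21`, the forecaster thought of an ethyl group on the move. The drawn structures say this much to anyone: C5 is the methylene carbon of the ethyl group, C6 is the carbonyl carbon, and N1 and N8 are the two nitrogens of a three-membered ring whose carbon carries the acyl group. In the product two three-membered rings share an edge. To get there C5-C6 breaks, C5-N1 forms and C6-N8 forms.

What did the forecaster make of that? The forecaster reasoned that cutting a carbon-carbon single bond beside a carbonyl group would be costly. It reasoned that ethyl should be a poor migrating group. The forecaster judged that the product would lie well above the reactant in energy, and it expected a very high barrier for that reason. The forecaster inferred that the transition state should therefore be late. It pictured C5 already pulled away from C6 there, and it expected C6 to be closing in on N8 to a distance not much beyond the final bond.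

A sceptic takes these items one at a time. The geometry comes before any energy. What has to be known about the breaking bond is where it starts and where it stands at the saddle point. The optimised structures have C5-C6 measuring 1.52 Å at the reactant end of the path and C5-C6 measuring 2.35 Å at the transition state. On that stretch, the forecast of 2.15 Å for C5-C6 was 0.20 Å too short.

Next the acyl carbon and its nitrogen. How close has C6 come to N8 at the top of the path, and what is the distance it must finally reach? In the calculation one finds C6-N8 measuring 2.47 Å, against C6-N8 measuring 1.43 Å at the product end of the path. The blind forecast of 1.75 Å for C6-N8 at the transition state was 0.72 Å too short.

The remaining new bond is the one that receives the ethyl group. Where does it stand beside the other? Here C5-N1 at the transition state, 1.86 Å, is shorter than C6-N8, 2.47 Å. The reacting atoms at the saddle point form a ring of four.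

Distances alone do not tell how much bonding is present, and a second measure is needed. A word on its meaning: by bond order is meant the Wiberg bond order in the IAO basis, by charge the IAO charge, at B3LYP-D3(BJ)/def2-SVP. On this measure C5-C6 has covered 76% of the way to its product bond order at the transition state, and C5-N1 has covered 60% of the way to its product bond order. For the acyl closure, C6-N8 has covered 23% of the way to its product bond order. Does the sequence along the whole path show the same laggard? Along the path C6-N8 lags behind C5-C6, and along the path C5-N1 changes before C6-N8. Is there a resting point in between? The path runs in two stages through a single transition state, with no minimum between them.

What of the nitrogen-nitrogen bond, drawn double in the reactant and single in the product? The saddle point has an N8-N1 bond order of 1.42 at the transition state. Does N8 change in charge while it waits for its partner? The computed values are a charge of -0.05 e on N8 at the reactant end of the path and a charge of -0.24 e on N8 at the transition state.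

Now the look of the transition state can be asked about as a whole, and one figure gathers the three bonds: on average the three forming and breaking bonds stand at 53% of their change in bond order. As to its place on the path, the blind forecast that the transition state would be late does not hold: the saddle point is central.

Only the energies remain, and before any of them the convention has to be fixed: the level is ωB97M-V/def2-TZVP//B3LYP-D3(BJ)/def2-SVP in the gas phase and the energies are given in electronic energy, unless something else is named; a barrier is counted from the minimum at the reactant end of the path. How do the two ends of the path compare? The computation yields a reaction energy of 37.8 kcal/mol in electronic energy between the minima at the two ends of the path at ωB97M-V/def2-TZVP//B3LYP-D3(BJ)/def2-SVP in the gas phase. How high is the climb itself? The saddle point stands at a barrier in electronic energy above the minimum at the reactant end of the path at ωB97M-V/def2-TZVP//B3LYP-D3(BJ)/def2-SVP in the gas phase that comes to 86.4 kcal/mol. Set against this figure, the blind forecast of 65.0 kcal/mol for the barrier in electronic energy above the minimum at the reactant end of the path at ωB97M-V/def2-TZVP//B3LYP-D3(BJ)/def2-SVP in the gas phase was 21.4 kcal/mol too low.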